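The forecaster thought first of an intramolecular proton transfer in `[H]/N=C/[NH:3][C:9](=O)[NH:1]C`. N3 and N1 are both bonded to C9. H3 sits on N3 in the reactant and on N1 in the product `C[NH2+:1][C+:9]([O-])[N-:3][CH+][NH-]`. N3-H3 breaks and N1-H3 forms, and the reacting atoms N3, C9, N1 and H3 make a ring of four atoms.

What would such a ring do to the migrating hydrogen? The forecaster reasoned that the angle between the two nitrogens at a trigonal carbon would be wide. It reasoned that this would hold H3 away from both nitrogens at the crossing point, so that both partial bonds should be long and weak. The forecaster expected a costly hydrogen shift on that ground.

What kind of product is reached? As drawn, N1 in the product carries a methyl group, two hydrogens and C9, with a positive formal charge, and N3 carries a negative one. The forecaster reasoned that this separation of charge should place the product above the reactant in energy. The forecaster concluded that the transition state should therefore be late. It expected the forming bond to be fairly short there and the breaking bond to be considerably stretched. The barrier was expected to combine the cost of the ring with the cost of separating charge.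

Where does the hydrogen stand at the saddle point? The calculation gives N1-H3 at 1.27 Å and N3-H3 at 1.37 Å at the transition state. For reference, the same calculation has N3-H3 measuring 1.01 Å at the reactant end of the path and N1-H3 measuring 1.02 Å at the product end of the path.

How far has each bond changed there? A convention is needed to answer: by bond order is meant the Wiberg bond order in the IAO basis, by charge the IAO charge, at B3LYP-D3(BJ)/def2-SVP. By this count the calculation finds that N1-H3 has made 54% of its change in bond order at the transition state, and that N3-H3 has made 57% of its change in bond order. The hydrogen itself carries 0.29 e on H3, and the nitrogen it leaves carries -0.40 e on N3. On the course of the path, the path runs in one stage.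

How high is the saddle point? Before any energy is quoted, the convention: energies are given in electronic energy at ωB97M-V/def2-TZVP//B3LYP-D3(BJ)/def2-SVP in the gas phase, unless something else is named, and a barrier is counted from the minimum at the reactant end of the path. The calculation gives a 49.9 kcal/mol barrier in electronic energy above the minimum at the reactant end of the path at ωB97M-V/def2-TZVP//B3LYP-D3(BJ)/def2-SVP in the gas phase. Does the choice of functional shift this? On that question, on this one geometry the barrier in electronic energy above the minimum at the reactant end of the path in the gas phase comes to 48.9 kcal/mol at B3LYP-D3(BJ)/def2-SVP, 50.3 kcal/mol at M06-2X/def2-TZVP and 49.9 kcal/mol at ωB97M-V/def2-TZVP. For the product side the calculation gives a reaction energy of 33.7 kcal/mol in electronic energy between the minima at the two ends of the path at ωB97M-V/def2-TZVP//B3LYP-D3(BJ)/def2-SVP in the gas phase.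

Now the guesses, one at a time. On the forming bond, the blind forecast of 1.28 Å for N1-H3 at the transition state came out 0.01 Å too long, which counts as a hit. On the breaking bond, the forecast of 1.40 Å for N3-H3 came out 0.03 Å too long, which counts as a hit. On the place of the saddle point along the path, the blind forecast that the transition state would be late does not hold: this is a central transition state. On the energy, the blind forecast of 48.0 kcal/mol for the barrier in electronic energy above the minimum at the reactant end of the path at ωB97M-V/def2-TZVP//B3LYP-D3(BJ)/def2-SVP in the gas phase came out 1.9 kcal/mol too low, which counts as a hit.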